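`C[C:9](=[O:1])[C:3](C1CCCC1)=[C:5]=[O:8].C[C:2]#[CH:10]`

Start with what sits around the reacting atoms, and keep your pencil on the labels. In the ketene, C3 carries the cyclopentyl group and stands between two carbons: C5, the central ketene carbon, double-bonded to O8, and C9, which bears a methyl group and is double-bonded to O1. In the alkyne, C2 carries the methyl group and C10 carries the hydrogen. Here is the step as drawn: `C[C:9](=[O:1])[C:3](C1CCCC1)=[C:5]=[O:8].C[C:2]#[CH:10]>>C[c:9]1[o:1][c:2](C)[cH:10][c:5](=[O:8])[c:3]1C1CCCC1`.

The step drawn here, read from left to right, is a [4+2] cycloaddition of an alpha-oxoketene with an alkyne to a 4H-pyran-4-one.

Read the labels across the arrow. Two bonds form, O1-C2 and C5-C10. C9-C3 rises to a double bond, while O1-C9 and C3-C5 drop to single bonds and C2-C10 drops from a triple to a double bond.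

What would you predict from the drawing alone? The forecaster reasoned that C5 would be the electrophilic site of the ketene. It expected the neighbouring carbonyl to pull electron density away from that carbon. C10 should be the more nucleophilic end of the alkyne, since the methyl group on C2 would stabilise positive character at C2. C5-C10 should therefore form first, with charge building at C2. The forecaster reasoned that O1 would capture that charge to close the ring, so O1-C2 should lag clearly behind. The path should then run in two stages, with ring closure at oxygen coming after the saddle point. The forecaster judged the transition state to be central. It reasoned that the barrier should come from balancing an unactivated alkyne against a reactive ketene.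

Now turn to the calculation. Barriers are counted from the complex of the two partners; unless something else is named they are given in electronic energy, in the gas phase, at B3LYP-D3(BJ)/def2-SVP. The bond orders are of Wiberg's kind, in the IAO basis.

Keep your eye on C5-C10 and O1-C2 on the climb: at 24% of the stretch of the path in which the bonds change the electronic energy at B3LYP-D3(BJ)/def2-SVP in the gas phase is 19.7 kcal/mol above the complex of the two partners, with O1-C2 at 2.39 Å (bond order 0.08), C5-C10 at 2.09 Å (0.29).

Where does the transition state lie? The transition state lies at 31% of the stretch of the path in which the bonds change. C5-C10 is further along than O1-C2 at the transition state.

How high is that saddle point? The calculation gives a barrier in electronic energy above the complex of the two partners at B3LYP-D3(BJ)/def2-SVP in the gas phase that comes to 20.3 kcal/mol. Beside it stands a barrier in electronic energy above the complex of the two partners at ωB97M-V/def2-TZVP//B3LYP-D3(BJ)/def2-SVP in the gas phase that comes to 26.1 kcal/mol. For the height, the blind forecast of 22.0 kcal/mol for the barrier in electronic energy above the complex of the two partners at B3LYP-D3(BJ)/def2-SVP in the gas phase was 1.7 kcal/mol too high, which counts as a hit.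

Next, its position on the path: the blind forecast that the transition state would be central does not hold: judged by how far the bond changes have come, the transition state is early.

Do O1-C2 and C5-C10 change together or one after the other? The forecast that C5-C10 would change before O1-C2 along the path holds: along the path O1-C2 lags behind C5-C10. C5-C10 reaches half of its change at 40% of the stretch of the path in which the bonds change, and O1-C2 reaches half of its change at 63% of that stretch.

The blind forecast that the path would run in two stages does not hold: the path runs in one stage.

Now look at O1-C2 and C5-C10 once more: at 99% of the stretch of the path in which the bonds change the electronic energy at B3LYP-D3(BJ)/def2-SVP in the gas phase is 42.5 kcal/mol below the complex of the two partners, with O1-C2 at 1.44 Å (bond order 1.00), C5-C10 at 1.49 Å (1.05).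

The point at 99% of that stretch is not the path's end: its energy stands 18.1 kcal/mol above the minimum at the product end of the path. The calculation closes with a reaction energy of -60.6 kcal/mol in electronic energy between the minima at the two ends of the path at B3LYP-D3(BJ)/def2-SVP in the gas phase.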